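Let us look at the groups on the reacting atoms in `C[N-:8][N+:1]#[C:9]c1ccccc1.C[C:5]#[C:2]C=O>>C[n:8]1[n:1][c:9](-c2ccccc2)[c:5](C)[c:2]1C=O`. In the left-hand molecule, N8 carries a methyl group and the formal negative charge. N1 stands next to it with the formal positive charge, and it is triple-bonded to C9, which carries a phenyl ring. In the right-hand molecule, C5 and C2 are the two ends of a triple bond: C5 carries a methyl group, and C2 carries the aldehyde group.

Now we read across the arrow. C9 joins C5 and N8 joins C2, which means that two bonds form. The atoms N8, N1, C9, C5 and C2 make up a five-membered ring in the product, with each group still on the atom where it began.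

The step drawn here, read from left to right, is a 1,3-dipolar cycloaddition of a nitrile imine to an alkyne.

We have the saddle point and the minima on both sides from an optimisation at B3LYP-D3(BJ)/def2-SVP in gas phase. Every other level we write on the board today is a single point on those structures. That leaves us with three questions. How high is the saddle point above the complex? How much energy separates the two ends of the path? And how far do those two numbers differ from level to level?

Read every energy as electronic energy at B3LYP-D3(BJ)/def2-SVP in the gas phase unless the sentence names something else, and every barrier as measured from the complex of the two partners.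

For the climb from the complex to the saddle point, the calculation gives a 9.4 kcal/mol barrier in electronic energy above the complex of the two partners at B3LYP-D3(BJ)/def2-SVP in the gas phase. Across the whole path we have a -103.2 kcal/mol reaction energy in electronic energy between the minima at the two ends of the path at B3LYP-D3(BJ)/def2-SVP in the gas phase.

Now we hold the structures as they are and change the level, one functional after another. What does the barrier come to next? On those geometries we write down a 10.8 kcal/mol barrier in electronic energy above the complex of the two partners at ωB97M-V/def2-TZVP//B3LYP-D3(BJ)/def2-SVP in the gas phase. For the two ends of the path, we add a -107.4 kcal/mol reaction energy in electronic energy between the minima at the two ends of the path at ωB97M-V/def2-TZVP//B3LYP-D3(BJ)/def2-SVP in the gas phase. Set against B3LYP-D3(BJ)/def2-SVP, ωB97M-V/def2-TZVP//B3LYP-D3(BJ)/def2-SVP raises the barrier, counted from the complex of the two partners, by 1.4 kcal/mol, both in electronic energy in the gas phase.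

Three levels remain on our board. They share a functional, and we can take them one basis set after another. On the same geometries the climb comes to an 11.8 kcal/mol barrier in electronic energy above the complex of the two partners at ωB97X-D/def2-SVP//B3LYP-D3(BJ)/def2-SVP in the gas phase. The whole path carries a -112.8 kcal/mol reaction energy in electronic energy between the minima at the two ends of the path at ωB97X-D/def2-SVP//B3LYP-D3(BJ)/def2-SVP in the gas phase. Set against B3LYP-D3(BJ)/def2-SVP, ωB97X-D/def2-SVP//B3LYP-D3(BJ)/def2-SVP raises the barrier, counted from the complex of the two partners, by 2.4 kcal/mol, both in electronic energy in the gas phase.

Then we turn to the next basis set, and the board takes an 11.7 kcal/mol barrier in electronic energy above the complex of the two partners at ωB97X-D/def2-TZVP//B3LYP-D3(BJ)/def2-SVP in the gas phase. Its figure for the whole path is a -106.6 kcal/mol reaction energy in electronic energy between the minima at the two ends of the path at ωB97X-D/def2-TZVP//B3LYP-D3(BJ)/def2-SVP in the gas phase. Set against B3LYP-D3(BJ)/def2-SVP, ωB97X-D/def2-TZVP//B3LYP-D3(BJ)/def2-SVP raises the barrier, counted from the complex of the two partners, by 2.3 kcal/mol, both in electronic energy in the gas phase.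

One basis set is left. What stands on the board for the climb this time? We write an 11.3 kcal/mol barrier in electronic energy above the complex of the two partners at ωB97X-D/6-311+G(d,p)//B3LYP-D3(BJ)/def2-SVP in the gas phase. Beside it goes a -106.8 kcal/mol reaction energy in electronic energy between the minima at the two ends of the path at ωB97X-D/6-311+G(d,p)//B3LYP-D3(BJ)/def2-SVP in the gas phase. Set against B3LYP-D3(BJ)/def2-SVP, ωB97X-D/6-311+G(d,p)//B3LYP-D3(BJ)/def2-SVP raises the barrier, counted from the complex of the two partners, by 1.9 kcal/mol, both in electronic energy in the gas phase.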